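The chloro member is drawn as `Cl[C:8]#[N+:6][O-:3].CCO[C:4]1=[CH:1]C(=O)CCC1>>CCO[C@:4]12CCCC(=O)[C@H:1]1[C:8](Cl)=[N:6][O:3]2`, and the hydrogen member as `[CH:8]#[N+:6][O-:3].CCO[C:4]1=[CH:1]C(=O)CCC1>>CCO[C@@:4]12CCCC(=O)[C@@H:1]1[CH:8]=[N:6][O:3]2`. As drawn, from left to right, either reaction is a 1,3-dipolar cycloaddition of a nitrile oxide to an alkene.

Both reactions share one alkene partner, a six-membered ring ketone. Its ring double bond joins C1 and C4: C1 carries a hydrogen and stands next to the carbonyl carbon, C4 carries an ethoxy group, and three methylene groups close the ring. The other partner in each reaction is a nitrile oxide, a chain of C8, N6 and O3 with a triple bond C8-N6, a positive formal charge on N6 and a negative one on O3. The one group that is changed stands on C8: a chlorine atom in the chloro member, a hydrogen atom in the hydrogen member. C8 is itself a reacting atom, one that gains a bond. In both reactions the bond C8-C1 forms, joining the nitrile oxide carbon to the alkene carbon beside the carbonyl, and the bond O3-C4 forms, joining the oxygen to the ethoxy-bearing carbon. C1-C4 drops to a single bond and C8-N6 drops to a double bond; as drawn, no bond breaks outright. Each product is bicyclic: a five-membered ring of C1, C8, N6, O3 and C4 shares the C1-C4 bond with the six-membered ketone ring. In that five-membered ring, C8 keeps its chlorine or hydrogen, and C4 holds the ethoxy group beside O3.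

The energies in both media rest on the geometries optimised in the gas phase; which barrier is the lower is said only for gaps over 1.0 kcal/mol; electronic energy and the level B3LYP-D3(BJ)/def2-SVP apply to every barrier here; a barrier means, for both members, the height above the separated molecules. The barriers in the gas phase are 3.7 kcal/mol for the chloro member and 9.7 kcal/mol for the hydrogen member: the two lie 6.0 kcal/mol apart, and the chloro member has the lower barrier. In a conductor-like polarizable continuum model of toluene the barrier is 4.9 kcal/mol for the chloro member and 11.2 kcal/mol for the hydrogen member; the gap is 6.3 kcal/mol, and the lower barrier is the chloro member's. From the gas phase to the conductor-like model of toluene the chloro member's barrier moves by +1.2 kcal/mol and the hydrogen member's by +1.5 kcal/mol; taken as the hydrogen member's barrier less the chloro member's, the gap is +6.0 kcal/mol in the gas phase and +6.3 kcal/mol in the conductor-like model of toluene, a move of 0.3 kcal/mol. For the 781 pairs counted in this class, which 884 reactions make up, a gap moves by 0.2 kcal/mol in the median where a barrier moves by 0.9 kcal/mol (sizes alone), and by 0.4 kcal/mol or less in eight pairs of ten; counted over the 445 pairs whose gap is called in the gas phase: the same order in the conductor-like model of toluene in 420, the other order in none, too close to call in 25; this pair is among those counted. Where a further pair of the class comes in, the gap in the gas phase stands for the gap in the conductor-like model of toluene, give or take 0.4 kcal/mol in eight cases of ten; a single barrier is another matter: its median move, 0.9 kcal/mol, is at least twice the gap's, 0.2 kcal/mol; the 0.4 kcal/mol comes from the spread of the gaps' moves and says nothing of the error of the continuum model. Worked on this pair: a move of 0.3 kcal/mol, within the allowance of 0.4 kcal/mol; the order of the two holds, with the chloro member the lower in the gas phase as in the conductor-like model of toluene.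

How often such an estimate holds was counted on some computed cases of the class; for further cases it may hold less often.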